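Two bonds have to break in `C[C:7]1=[C:3](c2c(F)c(F)c(F)c(F)c2F)[O:10][C:6](=[O:5])[C:9]1=[O:1]>>C[C:7]([C:3](c1c(F)c(F)c(F)c(F)c1F)=[O:10])=[C:9]=[O:1].[C-:6]#[O+:5]`: O10-C6 and C6-C9. The step drawn here, read from left to right, is a loss of carbon monoxide from a furan-2,3-dione to an alpha-oxoketene. The ring as drawn has five atoms: C7, C3, O10, C6 and C9. C6 departs with O5, the methyl group stays on C7, and the pentafluorophenyl group stays on C3. Along the way O10-C3 rises to a double bond, C7-C3 drops to a single bond, C9-C7 rises to a double bond and C6-O5 rises to a triple bond.

We want a height for this saddle point, so we have to ask what a height means here. Which kind of energy do we quote? From which minimum do we count? Barriers are counted from the reactant at its lowest located minimum; unless something else is named they are given in electronic energy, in the gas phase, at ωB97M-V/def2-TZVP//B3LYP-D3(BJ)/def2-SVP.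

On that footing the calculation gives a barrier of 30.5 kcal/mol in electronic energy above the reactant at its lowest located minimum at ωB97M-V/def2-TZVP//B3LYP-D3(BJ)/def2-SVP in the gas phase. Now we walk through the kinds of energy, one at a time, starting from this bare value. With zero-point energy on the board, we write a barrier of 27.8 kcal/mol in electronic energy with zero-point energy above the reactant at its lowest located minimum at ωB97M-V/def2-TZVP//B3LYP-D3(BJ)/def2-SVP in the gas phase. Enthalpy is the next line, and here we have a barrier of 28.5 kcal/mol in enthalpy above the reactant at its lowest located minimum at ωB97M-V/def2-TZVP//B3LYP-D3(BJ)/def2-SVP in the gas phase. Moving on to free energy, the calculation lands on a barrier of 26.4 kcal/mol in free energy (harmonic, 1 atm) above the reactant at its lowest located minimum at ωB97M-V/def2-TZVP//B3LYP-D3(BJ)/def2-SVP in the gas phase.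

The treatment of low modes after Grimme gives each vibration an entropy between that of a harmonic oscillator and that of a free rotor, nearer the rotor the softer the vibration, while zero-point energy and enthalpy stay harmonic. With that treatment we write a barrier of 26.9 kcal/mol in free energy (low modes after Grimme, 1 atm) above the reactant at its lowest located minimum at ωB97M-V/def2-TZVP//B3LYP-D3(BJ)/def2-SVP in the gas phase. The last thing to vary is the standard state. For the harmonic treatment the board gets a barrier of 26.4 kcal/mol in free energy (harmonic, 1 M) above the reactant at its lowest located minimum at ωB97M-V/def2-TZVP//B3LYP-D3(BJ)/def2-SVP in the gas phase, and for the low modes it gets a barrier of 26.9 kcal/mol in free energy (low modes after Grimme, 1 M) above the reactant at its lowest located minimum at ωB97M-V/def2-TZVP//B3LYP-D3(BJ)/def2-SVP in the gas phase.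

Then there is the question of the zero. The reactant is one molecule, so we have no partners to separate. The path itself ends on a minimum at the reactant side, and that minimum is a starting point of its own. Counting from it, the calculation has a barrier of 30.6 kcal/mol in electronic energy above the minimum at the reactant end of the path at ωB97M-V/def2-TZVP//B3LYP-D3(BJ)/def2-SVP in the gas phase.

Where does the step lead? The products are `CC(=C=O)C(=O)c1c(F)c(F)c(F)c(F)c1F` and `[C-]#[O+]`. The step shows a reaction energy of 21.3 kcal/mol in electronic energy between the minima at the two ends of the path at B3LYP-D3(BJ)/def2-SVP in the gas phase. The step has a reaction energy of 14.4 kcal/mol in electronic energy between the minima at the two ends of the path at ωB97M-V/def2-TZVP//B3LYP-D3(BJ)/def2-SVP in the gas phase.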